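Student: In `FC(F)(F)[C:1]1=[C:2](c2ccccn2)[CH2:9][C:4](=[O:3])[CH2:5]1>>[O+:3]#[C-:4].FC(F)(F)[C:1]([C:2](c1ccccn1)=[CH2:9])=[CH2:5]`, where on its path does the saddle point of this step lie, and where does that place stand among steps of its class?

Tutor: The bonds to name are the two that break, C9-C4 and C5-C4, and both of them end at the carbonyl carbon C4. As drawn, from left to right, this step is a cheletropic loss of carbon monoxide from a cyclic ketone to a diene.

Let us read the step slowly from its structures. The reactant is `[O:3]=[C:4]1[CH2:9][C:2](c2ccccn2)=[C:1](C(F)(F)F)[CH2:5]1`, a ketone with a five-membered ring. Walk round that ring: C1, C2, C9, C4, C5, and back to C1. C4 carries the carbonyl oxygen O3 and no other group. On one side of C4 stands the methylene carbon C9, and on the other side stands the methylene carbon C5. The two remaining ring atoms, C1 and C2, are joined by the ring's carbon-carbon double bond.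

Now look at what sits on and next to the reacting atoms. C1 bears the trifluoromethyl group. C2 bears a pyridine ring, attached through the ring carbon next to the pyridine nitrogen. Each methylene carbon has one of these substituted carbons as its neighbour: C9 is bonded to C2, and C5 is bonded to C1.

Then come the two products. One is `[C-:4]#[O+:3]`, carbon monoxide, made of C4 and O3. C4-O3 rises to a triple bond. The other is `[CH2:9]=[C:2]([C:1](=[CH2:5])C(F)(F)F)c1ccccn1`, an open-chain diene whose four-carbon chain runs C9, C2, C1, C5. C9-C2 rises to a double bond. C1-C5 rises to a double bond as well. C2-C1 drops to a single bond. The five-membered ring is gone from this product, and C9 and C5 are now its two methylene ends. The trifluoromethyl group is still on C1 and the pyridine ring is still on C2, so both groups stand on the two inner carbons of the diene.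

A bond's progress is the share made of its change in Wiberg bond order from end to end of the path; the energies, electronic, in the gas phase, at B3LYP-D3(BJ)/def2-SVP, count from the minimum at the reactant end of the path. The step has a barrier of 55.5 kcal/mol and a reaction energy of +31.0 kcal/mol. The saddle point has C9-C4 at 2.11 Å (bond order 0.41) and C5-C4 at 2.18 Å (bond order 0.36). 60%: so far, on the mean, the two breaking bonds have come at the saddle point; over 333 steps of the class, computed alike, the median is 58%, and the middle eight tenths run from 56% to 60%: this step lies at the upper edge of that span, within a point of its end. Halved at the median of their reaction energies, +28.4 kcal/mol, these steps show a median of 57% at the saddle points of the less uphill half and of 58% in the other half: within a point of each other: in this class the two halves do not part; this step is of the more uphill half. Its class beside two others computed alike, in the order of their median reaction energies; each gives that median and the median of how far the bonds have come at the saddle points: a retro-Diels-Alder loss of dinitrogen from a 3,6-dihydropyridazine to a diene, 274 steps: -31.5 kcal/mol, 38%; a transfer of two hydrogens from formic acid to an imine, drawn as one step, 37 steps: -17.3 kcal/mol, 50%; this step's class, 333 steps: +28.4 kcal/mol, 58%. On a next step of this step's class allow for 2 points to either side of the class's median: eight of ten or more of its steps lie within that. This step's reaction energy is better taken from ωB97M-V/def2-TZVP, which on the same geometries gives +25.9 kcal/mol. At ωB97M-V/def2-TZVP the median reaction energy for this step's class would be about +24 kcal/mol in place of +28.4 kcal/mol.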